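`O=[C:9]([CH:8]=[N+:1]=[N-:6])[CH2:7]C1CC1>>[N:6]#[N:1].O=[C:9]=[CH:8][CH2:7]C1CC1`

`O=[C:9]([CH:8]=[N+:1]=[N-:6])[CH2:7]C1OCCO1>>[N:6]#[N:1].O=[C:9]=[CH:8][CH2:7]C1OCCO1`

Read from left to right, both reactions drawn here are of one class: each is a Wolff rearrangement.

The cyclopropyl member and the 1,3-dioxolan-2-yl member start from the same working part, a diazo ketone. C9 is the carbonyl carbon. C8 is the diazo carbon, carrying one hydrogen and the two nitrogens N1 and N6. C7 is a methylene carbon on the other side of the carbonyl. The bond changes as drawn are the same in both members. C8-N1 breaks, and N1 and N6 leave as dinitrogen. C7-C9 breaks and C7-C8 forms, so C7 ends up bonded to C8 in place of C9. C9-C8 rises to a double bond, and N1-N6 to a triple bond. The one thing changed from member to member is the group on C7. The cyclopropyl member carries a three-membered ring of carbon atoms. The 1,3-dioxolan-2-yl member carries a five-membered ring of three carbons and two oxygens, attached through the carbon that lies between the two oxygens. Either group sits directly on C7, an atom that gains one bond and loses another. Each member gives dinitrogen and a ketene, in which C9 is doubly bonded to its oxygen and to C8, and C8 carries its hydrogen and C7. No bond of either ring is drawn to change.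

Both kinds of energy are computed on one set of geometries, optimised at B3LYP-D3(BJ)/def2-SVP, with the harmonic frequencies from there; all barriers here come from one level, B3LYP-D3(BJ)/def2-SVP, in the gas phase; both members' barriers are counted from the reactant at its lowest located minimum; gaps of 1.0 kcal/mol or less are left uncalled; the free energies are for 298.15 K, each molecule taken as an ideal gas at 1 atm.

The cyclopropyl member's barrier stands at 43.2 kcal/mol and the 1,3-dioxolan-2-yl member's at 44.4 kcal/mol in electronic energy; between the two lies a gap of 1.2 kcal/mol, the cyclopropyl member being the lower.

The cyclopropyl member comes to a barrier of 38.8 kcal/mol in free energy, the 1,3-dioxolan-2-yl member to one of 38.2 kcal/mol; at 0.6 kcal/mol apart the two are too close to call.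

The barriers move by -4.4 kcal/mol for the cyclopropyl member and by -6.2 kcal/mol for the 1,3-dioxolan-2-yl member between electronic energy and free energy: the gap (the 1,3-dioxolan-2-yl member's barrier less the cyclopropyl member's) goes from +1.2 kcal/mol to -0.6 kcal/mol and so moves by 1.8 kcal/mol.

Taking the counted pairs of the class together, 65 pairs of 69 reactions, the sizes of the moves have these medians: 5.0 kcal/mol for a barrier, 1.0 kcal/mol for a gap; for eight of ten gaps the move is 1.9 kcal/mol or less; of the 24 pairs whose gap is called in electronic energy, the order in free energy is the same in 16, the reverse in 1 and too close to call in 7; this pair is one of those counted.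

For a further pair of this class, the gap in free energy is usually found within 1.9 kcal/mol of the gap in electronic energy; a barrier by itself moves by 5.0 kcal/mol in the median, at least twice as far as a gap (1.0 kcal/mol); what is counted is what the change of the kind of energy does to a pair's gap, not the error of the harmonic treatment.

This pair's gap moves by 1.8 kcal/mol, within the allowance of 1.9 kcal/mol; the cyclopropyl member has the lower barrier in electronic energy; in free energy the two are too close to call.

How often such an estimate holds was counted on some computed cases of the class; for further cases it may hold less often.

Outside that comparison, on the same geometries, the more reliable ωB97M-V/def2-TZVP gives electronic barriers of 33.2 kcal/mol for the cyclopropyl member and 32.4 kcal/mol for the 1,3-dioxolan-2-yl member. By those values the two barriers are too close to rank. In free energy, by the same corrections as above, they become 28.8 kcal/mol for the cyclopropyl member and 26.2 kcal/mol for the 1,3-dioxolan-2-yl member, so there the 1,3-dioxolan-2-yl member has the lower barrier.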